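`O=[C:8]1[CH:3]=[C:5](c2ccccc2)[C@H:4]1c1cccnc1`

A phenyl group sits on C5 and a pyridine ring on C4, two neighbouring atoms of the ring in the molecule drawn on the left: `O=[C:8]1[CH:3]=[C:5](c2ccccc2)[C@H:4]1c1cccnc1>>O=[C:8]=[CH:3]/[C:5](c1ccccc1)=[CH:4]\c1cccnc1`. The step drawn here, read from left to right, is an electrocyclic ring opening of a cyclobutenone to a vinylketene.

The reactant has a four-membered carbon ring made up of C8, C3, C5 and C4. C8 is the carbonyl carbon: it carries the oxygen outside the ring and is bonded to C3 and to C4. C3 bears one hydrogen and is joined by the ring double bond to C5, which carries the phenyl group and bears no hydrogen. C4 is the one saturated ring carbon. It bears a hydrogen and the pyridine ring, is drawn with a defined configuration, and closes the ring by its bond to C8. The pyridine ring is attached through a carbon separated from its nitrogen by one further ring carbon.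

The bond C8-C4 breaks, and it is the one bond in the drawing that does so; no bond forms between atoms that were unbonded in the reactant. C8-C3 rises to a double bond, C5-C4 rises to a double bond, and C3-C5 drops to a single bond. The product is an open chain in which C8 now bears two double bonds, one to oxygen and one to C3. C4 is now an alkene carbon, and its defined configuration has given way to a drawn double-bond geometry: across C5-C4 the pyridine ring stands on the same side as C3, opposite the phenyl group.

Counted from the minimum at the reactant end of the path: electronic energies, gas phase, geometries from B3LYP-D3(BJ)/def2-SVP throughout. Between B3LYP-D3(BJ)/def2-SVP and B3LYP-D3(BJ)/def2-TZVP this step's barrier moves by -1.3 kcal/mol: from 24.5 kcal/mol to 23.2 kcal/mol. Among the 91 steps of its class computed alike the median move is -1.4 kcal/mol; between -1.9 kcal/mol and -1.1 kcal/mol lie eight of ten: this step lies inside that span. In eight of ten or more of these steps the class's median, added to the barrier at B3LYP-D3(BJ)/def2-SVP, gave the barrier at B3LYP-D3(BJ)/def2-TZVP to within 0.5 kcal/mol: on a next step of the class computed alike allow for that much. Held against this step: the sum, 23.1 kcal/mol, lies 0.1 kcal/mol from the barrier at B3LYP-D3(BJ)/def2-TZVP, 23.2 kcal/mol: inside the allowance.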